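How high is the barrier between this three-membered ring and the open structure drawn on its right?

The step as drawn is `N#C[C:1]1(C#N)[CH2:7][N:8]1c1ccccc1F>>N#C[C-:1](C#N)[N+:8](c1ccccc1F)=[CH2:7]`. As drawn, from left to right, this step is a ring opening of an aziridine to an azomethine ylide.

Which bonds have to change? The ring on the left holds C1, C7 and N8. C1 carries two cyano groups, C7 is a methylene end, and N8 carries a fluorinated phenyl ring. C1-C7 breaks, and N8-C7 rises to a double bond. The third ring bond, between C1 and N8, stays a single bond in the drawing.

How long is the breaking bond once the system reaches the saddle point? The optimised path has a C1-C7 distance of 1.52 Å at the reactant end of the path and a C1-C7 distance of 2.02 Å at the transition state.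

For the next question, the bond orders are of Wiberg's kind, in the IAO basis and the charges are IAO charges, at B3LYP-D3(BJ)/def2-SVP. How far has each of the two bonds come? The transition state shows C1-C7 with a bond order of 0.50 at the transition state and N8-C7 with a bond order of 1.24. C1-C7 stands at 60% of its change in bond order.

The structure on the right carries a formal negative charge on C1 and a formal positive charge on N8. Does C1 take up negative charge on the way to the saddle point, and what happens at the methylene end? The calculation has 0.05 e on C1 at the reactant end of the path and -0.04 e on C1 at the transition state. For the methylene end, the charges are -0.11 e on C7 at the reactant end of the path and -0.08 e on C7 at the transition state.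

Where between reactant and product does this structure lie? The saddle point is central. Do the bonds change in separate phases along the way? Along the path the bonds change in one stage.

That leaves the height asked about at the outset. The level is ωB97X-D/def2-TZVP//B3LYP-D3(BJ)/def2-SVP in the gas phase and the energies are given in electronic energy, unless something else is named; a barrier is counted from the reactant at its lowest located minimum. The climb comes out as a barrier of 32.2 kcal/mol in electronic energy above the reactant at its lowest located minimum at ωB97X-D/def2-TZVP//B3LYP-D3(BJ)/def2-SVP in the gas phase.

Where does the step end? It closes with a 6.2 kcal/mol reaction energy in electronic energy between the separate, relaxed molecules of the two sides at ωB97X-D/def2-TZVP//B3LYP-D3(BJ)/def2-SVP in the gas phase.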